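`C[C:8](C)=[C:2]=O.Cl[C:6]#[CH:9]`

Both reactions start from the same molecule, `C[C:8](C)=[C:2]=O`, in which C8 carries two methyl groups and a double bond to C2, and C2 carries the oxygen. The partner in each case is a terminal alkyne: C9 bears a hydrogen, and C6 bears either a chlorine atom, in `C#CCl`, or a methoxymethyl group, in `C#CCOC`. Nothing else differs between the two. The labelled reaction of the chloro member is `C[C:8](C)=[C:2]=O.Cl[C:6]#[CH:9]>>C[C:8]1(C)[C:2](=O)[CH:9]=[C:6]1Cl`, and that of the methoxymethyl member is `C[C:8](C)=[C:2]=O.COC[C:6]#[CH:9]>>COC[C:6]1=[CH:9][C:2](=O)[C:8]1(C)C`. C8-C6 forms and C2-C9 forms, C8-C2 drops to a single bond, and the triple bond C9-C6 becomes a double bond. The drawn products, `C[C:8]1(C)[C:2](=O)[CH:9]=[C:6]1Cl` and `COC[C:6]1=[CH:9][C:2](=O)[C:8]1(C)C`, each contain a four-membered ring. The varied group stands directly on C6, an atom that gains a bond, and next to C9, which gains a bond as well.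

Three questions are open. How high is the barrier in each member? What does each transition state look like at C6 and at C9? Where does each step end?

Energies are given in electronic energy at ωB97M-V/def2-TZVP//B3LYP-D3(BJ)/def2-SVP in the gas phase, unless something else is named, and a barrier is counted from the separated molecules. For the step as a whole, from the methoxymethyl member to the chloro member the barrier in electronic energy above the separated molecules at ωB97M-V/def2-TZVP//B3LYP-D3(BJ)/def2-SVP in the gas phase goes up by 4.2 kcal/mol, from 25.5 kcal/mol to 29.7 kcal/mol.

Now the transition states, one bond at a time. Bond orders are Wiberg bond orders in the IAO basis and charges are IAO charges, at B3LYP-D3(BJ)/def2-SVP. The new bond at the substituted carbon is C8-C6, and the question is how it stands beside C2-C9, the new bond at the carbon bearing hydrogen. C2-C9 is further along than C8-C6 at the transition state of the methoxymethyl member, and at the transition state of the chloro member, C8-C6 is less advanced than C2-C9. Placed on the path as a whole, the transition state is early in both members. Several measures can be set side by side here, and the two members are about the same in the mean share of their change in bond order that the two forming bonds have made, the charge on C8, the charge on C2 and the synchronicity, all at the transition state.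

The two alkyne carbons remain. At the carbon that holds the varied group, the charge on C6 at the transition state of the chloro member, -0.05 e, is more negative than that at the transition state of the methoxymethyl member, 0.06 e. At its neighbour, the charge on C9 at the transition state of the chloro member, -0.18 e, is more negative than that at the transition state of the methoxymethyl member, -0.15 e.

Beyond the transition state lies the end of the step, the four-membered ring in each member, and the reaction energy in electronic energy between the separate, relaxed molecules of the two sides at ωB97M-V/def2-TZVP//B3LYP-D3(BJ)/def2-SVP in the gas phase for the chloro member, -53.2 kcal/mol, is lower than that for the methoxymethyl member, -45.4 kcal/mol. Beside the two barriers given at the outset stands another pair, and the barrier in electronic energy above the separated molecules at B3LYP-D3(BJ)/def2-SVP in the gas phase for the methoxymethyl member, 17.8 kcal/mol, is lower than that for the chloro member, 21.0 kcal/mol.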